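Which bonds have to change in `[H]/N=[C:5]1\OC[C@@:9]12C[NH:2]2>>[H]/N=[C:5]1\OC[C-:9]2C[NH+:2]12`?

A carbon-nitrogen bond forms and a carbon-carbon bond breaks: this pattern the step shares with the other members of its class, steps that start from one molecule, all from two public data sets, all recomputed at one level. Membership goes by the changing bonds and by which of them share an atom, not by what else the molecule bears; the largest member has 10 non-hydrogen atoms.

In the labels of the drawing, C5-N2 forms and C5-C9 breaks. The reactant is a spiro compound whose two rings share C9. One ring has four members: C9, C5, a ring oxygen and a methylene carbon bonded to that oxygen. The other ring has three members: C9, N2 and a second methylene carbon. C5 carries a double bond to an exocyclic imine nitrogen, which bears one hydrogen, and a single bond to the ring oxygen. N2 is neutral and bears one hydrogen beside its bonds to C9 and the second methylene carbon. C9 bears no hydrogen: its four bonds run to C5, N2 and the two methylene carbons. C5 and N2 share no bond in the reactant; each is a neighbour of C9.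

The product holds a new five-membered ring of C5, the ring oxygen, the oxygen-bound methylene carbon, C9 and N2, and this ring shares C9 and N2 with the three-membered ring. N2 now bears a formal positive charge, with C5 as its new neighbour, and C9 bears no hydrogen and a formal negative charge.

One level throughout, B3LYP-D3(BJ)/def2-SVP, geometries and harmonic frequencies included; 298.15 K, an ideal gas at 1 atm; in this class one molecule passes through the saddle point; each barrier is taken from the minimum at the reactant end of the path. Three terms lead from the electronic barrier to the free energy of activation: zero-point energy, thermal enthalpy, and minus the temperature times the entropy, each as a change. This step's barrier goes from 78.6 kcal/mol in electronic energy to 77.4 kcal/mol in free energy: by -1.2 kcal/mol. 250 steps of the class are counted: their median correction is -2.0 kcal/mol, and four of five run from -3.3 kcal/mol to -1.3 kcal/mol; this step's correction lies over that range. For a further step of the class: its electronic barrier less 2.0 kcal/mol, margin 1.3 kcal/mol: enough in at least four of five counted steps. For this step the median correction gives 76.6 kcal/mol, the computed barrier 77.4 kcal/mol: a gap of 0.8 kcal/mol, inside the margin; the margin is the longer of that range's two sides from the median, so a step beyond the end nearer the median can still lie inside it.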